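Student: When someone quotes the barrier for closing this triene to the ring, which number do they mean?

Tutor: Start with the drawing, `Cc1ccc(/[C:9](=[CH:4]/[CH:6]=[CH2:3])[CH:1]=[CH2:2])cc1>>Cc1ccc([C:9]2=[CH:1][CH2:2][CH2:3][CH:6]=[CH:4]2)cc1`. C9 carries the tolyl ring and is bonded to both C4 and C1. The two ends, C2 and C3, are plain methylene carbons with nothing but hydrogen on them. C3-C2 forms, and with that a six-membered ring is drawn in the product. In the drawing C3-C6 drops to a single bond, and the same is drawn for C4-C9 and for C1-C2. C6-C4 rises to a double bond, and C9-C1 rises to a double bond.

Before any number, here is what a forecaster made of the structures alone. The forecaster reasoned that the tolyl ring would stay conjugated on both sides and should therefore help both about equally. It reasoned that the bare methylene ends would bring neither a penalty nor an electronic push at the new bond. The forecaster expected a climb typical of an unactivated closure, perhaps a touch above it because conjugation would keep the reactant flat and the aryl group would add some torsional cost. For the energy of reaction, the forecaster argued that trading a pi bond for a sigma bond should pay off, but that the loss of the extended conjugation would take some of this back.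

Now a convention is needed: unless something else is named, an energy here is an electronic energy at ωB97M-V/def2-TZVP on geometries from B3LYP-D3(BJ)/def2-SVP in the gas phase, and a barrier is counted from the reactant at its lowest located minimum. For this closure the calculation gives a barrier in electronic energy above the reactant at its lowest located minimum at ωB97M-V/def2-TZVP//B3LYP-D3(BJ)/def2-SVP in the gas phase that comes to 29.3 kcal/mol. On the height of the climb, the blind forecast of 31.0 kcal/mol for the barrier in electronic energy above the reactant at its lowest located minimum at ωB97M-V/def2-TZVP//B3LYP-D3(BJ)/def2-SVP in the gas phase came out 1.7 kcal/mol too high, which counts as a hit. Across the two sides the computed result is a reaction energy of -20.7 kcal/mol in electronic energy between the separate, relaxed molecules of the two sides at ωB97M-V/def2-TZVP//B3LYP-D3(BJ)/def2-SVP in the gas phase. The blind forecast of -14.0 kcal/mol for the reaction energy in electronic energy between the separate, relaxed molecules of the two sides at ωB97M-V/def2-TZVP//B3LYP-D3(BJ)/def2-SVP in the gas phase came out 6.7 kcal/mol too high.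

The same saddle point has other values at other levels of theory: keeping the structures of the saddle point and of the minima on both sides as B3LYP-D3(BJ)/def2-SVP gave them, the barrier in electronic energy above the reactant at its lowest located minimum in the gas phase is 26.8 kcal/mol at B3LYP-D3(BJ)/def2-SVP, 27.7 kcal/mol at B3LYP-D3(BJ)/def2-TZVP, 28.4 kcal/mol at ωB97X-D/def2-SVP, 29.6 kcal/mol at ωB97X-D/def2-TZVP and 29.3 kcal/mol at ωB97M-V/def2-TZVP. Take the shifts one at a time, each against the geometry's own level. With the other basis set alone, in electronic energy in the gas phase, the change from B3LYP-D3(BJ)/def2-SVP to B3LYP-D3(BJ)/def2-TZVP//B3LYP-D3(BJ)/def2-SVP moves the barrier, counted from the reactant at its lowest located minimum, by 0.9 kcal/mol, which counts as about the same. With the other functional alone, in electronic energy in the gas phase, the change from B3LYP-D3(BJ)/def2-SVP to ωB97X-D/def2-SVP//B3LYP-D3(BJ)/def2-SVP raises the barrier, counted from the reactant at its lowest located minimum, by 1.7 kcal/mol. With both changed, in electronic energy in the gas phase, the change from B3LYP-D3(BJ)/def2-SVP to ωB97X-D/def2-TZVP//B3LYP-D3(BJ)/def2-SVP raises the barrier, counted from the reactant at its lowest located minimum, by 2.8 kcal/mol.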